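We begin with the ring of atoms in which the bonds change, and for that we put the step on the board: `[CH:2]#[N+:1][NH-:5].C/[N:6]=[CH:8]/CC(F)F>>C[N:6]1[CH:2]=[N:1][NH:5][C@H:8]1CC(F)F`. On the left stand two molecules. In `[CH:2]#[N+:1][NH-:5]` the chain runs C2, N1, N5, with a triple bond between C2 and N1, a positive charge on N1 and a negative charge on N5. In `C/[N:6]=[CH:8]/CC(F)F` N6 carries a methyl group and is doubly bonded to C8, and C8 carries a methylene group that ends in a difluoromethyl group. As drawn, from left to right, this step is a 1,3-dipolar cycloaddition of a nitrile imine to an imine.

Two bonds form, C2-N6 and N5-C8. C2-N1 is drawn triple on the left and double on the right, and N6-C8 drops to a single bond. At the saddle point, C2, N1, N5, C8 and N6 make a ring of five atoms.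

The saddle point and the minima on both sides were optimised at B3LYP-D3(BJ)/def2-SVP in gas phase, and every other level we look at here is a single point on those geometries. How high is the barrier at the level of the optimisation? What does each other level give for this saddle point, and how far does that number stand from the first one? What do the reaction energies come to?

One convention for the board: energies are given in electronic energy at B3LYP-D3(BJ)/def2-SVP in the gas phase, unless something else is named, and a barrier is counted from the separated molecules. The calculation gives a barrier in electronic energy above the separated molecules at B3LYP-D3(BJ)/def2-SVP in the gas phase that comes to 2.2 kcal/mol. For the step as a whole it finds a reaction energy in electronic energy between the separate, relaxed molecules of the two sides at B3LYP-D3(BJ)/def2-SVP in the gas phase that comes to -61.0 kcal/mol.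

Now we take the two levels that share the basis set of the optimisation. For the first of them we write down a barrier in electronic energy above the separated molecules at B3LYP/def2-SVP//B3LYP-D3(BJ)/def2-SVP in the gas phase that comes to 8.3 kcal/mol. The step as a whole comes out with a reaction energy in electronic energy between the separate, relaxed molecules of the two sides at B3LYP/def2-SVP//B3LYP-D3(BJ)/def2-SVP in the gas phase that comes to -54.4 kcal/mol. Going from B3LYP-D3(BJ)/def2-SVP to B3LYP/def2-SVP//B3LYP-D3(BJ)/def2-SVP, in electronic energy in the gas phase, raises the barrier, counted from the separated molecules, by 6.1 kcal/mol.

For the second of them the board carries a barrier in electronic energy above the separated molecules at ωB97X-D/def2-SVP//B3LYP-D3(BJ)/def2-SVP in the gas phase that comes to 4.3 kcal/mol. Beside it we place a reaction energy in electronic energy between the separate, relaxed molecules of the two sides at ωB97X-D/def2-SVP//B3LYP-D3(BJ)/def2-SVP in the gas phase that comes to -69.8 kcal/mol. Going from B3LYP-D3(BJ)/def2-SVP to ωB97X-D/def2-SVP//B3LYP-D3(BJ)/def2-SVP, in electronic energy in the gas phase, raises the barrier, counted from the separated molecules, by 2.1 kcal/mol.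

Two levels remain, both with the other basis set. The first of this pair yields a barrier in electronic energy above the separated molecules at M06-2X/def2-TZVP//B3LYP-D3(BJ)/def2-SVP in the gas phase that comes to 6.2 kcal/mol. Its entry for the whole step is a reaction energy in electronic energy between the separate, relaxed molecules of the two sides at M06-2X/def2-TZVP//B3LYP-D3(BJ)/def2-SVP in the gas phase that comes to -61.7 kcal/mol. Going from B3LYP-D3(BJ)/def2-SVP to M06-2X/def2-TZVP//B3LYP-D3(BJ)/def2-SVP, in electronic energy in the gas phase, raises the barrier, counted from the separated molecules, by 4.0 kcal/mol.

The last level on our board yields a barrier in electronic energy above the separated molecules at ωB97M-V/def2-TZVP//B3LYP-D3(BJ)/def2-SVP in the gas phase that comes to 5.0 kcal/mol. Its entry for the whole step is a reaction energy in electronic energy between the separate, relaxed molecules of the two sides at ωB97M-V/def2-TZVP//B3LYP-D3(BJ)/def2-SVP in the gas phase that comes to -63.9 kcal/mol. Going from B3LYP-D3(BJ)/def2-SVP to ωB97M-V/def2-TZVP//B3LYP-D3(BJ)/def2-SVP, in electronic energy in the gas phase, raises the barrier, counted from the separated molecules, by 2.8 kcal/mol.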